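Start at the reactant end of the path, with every bond still as drawn. The reaction on the page is `Fc1ccc([N:2]=[N+:9]=[N-:8])cc1.C[C:7](C)=[CH:4]CC#N>>C[C:7]1(C)[N:8]=[N:9][N:2](c2ccc(F)cc2)[C@@H:4]1CC#N`. On the left is an aryl azide: a chain of three nitrogens, with N2 on a benzene ring that has fluorine opposite, N9 in the middle with a formal plus charge, and N8 at the end with a formal minus charge. Beside it stands an alkene. C7 carries two methyl groups; C4 carries one hydrogen and a short chain that ends in a cyano group.

The step drawn here, read from left to right, is a 1,3-dipolar cycloaddition of an azide to an alkene.

Reading across the arrow the way I read any planned synthesis, I see two bonds to make: N2-C4 forms and N8-C7 forms. C4-C7 drops to a single bond, and N2-N9 drops to a single bond. The drawing pairs the atoms for us: the nitrogen with the aryl ring goes onto C4, the carbon with the hydrogen, and the end nitrogen N8 goes onto C7, the carbon with the two methyl groups. The product is a ring of five atoms, three nitrogens and two carbons, still carrying the aryl group, the two methyl groups and the cyano chain. The fluorine and the cyano group are bystanders in the drawing: no bond to either of them changes.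

What I want from the calculation is a height and a place on the path. A word on how to read the numbers comes ahead of them. Unless the sentence names something else, read every energy as electronic energy at B3LYP-D3(BJ)/def2-SVP in the gas phase and every barrier as measured from the complex of the two partners. Bond orders are Wiberg bond orders in the IAO basis and charges are IAO charges.

Look at N2 and C4, and at N8 and C7: at 4% of the stretch of the path in which the bonds change, the electronic energy at B3LYP-D3(BJ)/def2-SVP in the gas phase is 12.2 kcal/mol above the complex of the two partners, with N2-C4 at 2.50 Å (bond order 0.06), N8-C7 at 2.53 Å (0.06).

Where does the transition state lie? The transition state is reached at 42% of the stretch of the path in which the bonds change.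

How high is the climb to it? The calculation gives a barrier of 20.8 kcal/mol in electronic energy above the complex of the two partners at B3LYP-D3(BJ)/def2-SVP in the gas phase. Beside it stands a barrier of 25.9 kcal/mol in electronic energy above the complex of the two partners at ωB97M-V/def2-TZVP//B3LYP-D3(BJ)/def2-SVP in the gas phase.

How far have the two forming bonds changed at that point? At the transition state the two forming bonds stand, on average, at 35% of their change in bond order; under 40% counts as early and over 60% as late, so it is early; the per cent of the stretch measures something else, the place on the way. The path runs in one stage.

Then look at N2-C4 and N8-C7 once more: at 75% of the stretch of the path in which the bonds change, the electronic energy at B3LYP-D3(BJ)/def2-SVP in the gas phase is 8.1 kcal/mol above the complex of the two partners, with N2-C4 at 1.86 Å (bond order 0.69), N8-C7 at 1.73 Å (0.78). At 75% of that stretch the path is not yet at its end: the energy there lies 28.3 kcal/mol above the minimum at the product end of the path. The step comes with a reaction energy that comes to -20.2 kcal/mol in electronic energy between the minima at the two ends of the path at B3LYP-D3(BJ)/def2-SVP in the gas phase.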